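What can be trusted before any calculation? The drawing, and it is worth reading slowly. In `CC(C)[C:3]#[N+:4][O-:6]` an isopropyl group sits on C3, C3 is triple-bonded to N4, and N4 is joined to O6; N4 bears a formal positive charge and O6 a formal negative one. In `CO[C:9]#[CH:2]` a methoxy group sits on C9, a single hydrogen sits on C2, and a triple bond joins these two carbons. Each molecule offers two reacting ends: C3 and O6 on one side, C2 and C9 on the other.

How many ways can those ends meet? Two, and each has a name. The path called substituted carbon at oxygen is drawn `CC(C)[C:3]#[N+:4][O-:6].CO[C:9]#[CH:2]>>CO[c:9]1[o:6][n:4][c:3](C(C)C)[cH:2]1`: C3-C2 forms and O6-C9 forms, giving `CO[c:9]1[cH:2][c:3](C(C)C)[n:4][o:6]1`, in which the methoxy-bearing C9 is joined to O6. The path called substituted carbon at carbon is drawn `CC(C)[C:3]#[N+:4][O-:6].CO[C:9]#[CH:2]>>CO[c:9]1[c:3](C(C)C)[n:4][o:6][cH:2]1`: C3-C9 forms and O6-C2 forms, giving `CO[c:9]1[cH:2][o:6][n:4][c:3]1C(C)C`, in which the methoxy-bearing C9 is joined to C3, the carbon that carries the isopropyl group. Each product holds a ring of five atoms, with N4 and O6 bonded to each other in both. The atoms at work are the same on the two paths; what differs is which end meets which.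

What could be argued from the structures alone? The forecaster reasoned that the methoxy group would push electron density through the triple bond onto C2. It reasoned that C9 would be left comparatively positive. The forecaster expected that C2 would reach for C3 as the electron-poor end of the other molecule, and that O6 as the electron-rich end would take C9. The forecaster argued that bringing C3 toward C2 would also keep the isopropyl group away from the methoxy group. The forecaster expected that the substituted carbon at oxygen path would have the lower barrier by a clear margin.

The level is ωB97M-V/def2-TZVP//B3LYP-D3(BJ)/def2-SVP in the gas phase, the energies are given in electronic energy and a barrier is counted from the separated molecules, unless something else is named. The blind forecast that the substituted carbon at oxygen path would have the lower barrier holds: the barrier in electronic energy above the separated molecules at ωB97M-V/def2-TZVP//B3LYP-D3(BJ)/def2-SVP in the gas phase on the substituted carbon at oxygen path, 13.2 kcal/mol, is lower than that on the substituted carbon at carbon path, 14.6 kcal/mol. On the size of the gap, the blind forecast of 4.0 kcal/mol for the gap by which the substituted carbon at oxygen path would lie below the other, both barriers taken in electronic energy above the separated molecules at ωB97M-V/def2-TZVP//B3LYP-D3(BJ)/def2-SVP in the gas phase, came out 2.6 kcal/mol too large.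

Two heights say nothing yet about the structures at the top, and those have to be looked at. At each saddle point the reacting atoms form a ring of five atoms. One optimised structure has 2.17 Å for C3-C2 and 2.65 Å for O6-C9 at the transition state of the substituted carbon at oxygen path. The other has 2.18 Å for C3-C9 and 2.40 Å for O6-C2 at the transition state of the substituted carbon at carbon path.

Which path does the calculation favour, and by what margin? The substituted carbon at oxygen path is favoured over the substituted carbon at carbon path, of the paths computed, and the barrier in electronic energy above the separated molecules at ωB97M-V/def2-TZVP//B3LYP-D3(BJ)/def2-SVP in the gas phase of the substituted carbon at oxygen path lies 1.4 kcal/mol below that of the substituted carbon at carbon path.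

What, then, sets the two saddle points apart? A length does not tell how far a bond has come, and that question takes a measure of bond order. Here the bond orders are of Wiberg's kind, in the IAO basis, at B3LYP-D3(BJ)/def2-SVP. Put side by side, the mean share of their change in bond order that the two forming bonds have made at the transition state of the substituted carbon at carbon path, 20%, and that at the transition state of the substituted carbon at oxygen path, 17%, are about the same. Where do the saddle points stand along their paths? The transition state is early in both paths. Do the two new bonds of a path keep pace with each other? The number for that question is the synchronicity, and the synchronicity at the transition state of the substituted carbon at carbon path, 0.87, is larger than that at the transition state of the substituted carbon at oxygen path, 0.69.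

And the products, once the ring has closed? The reaction energy in electronic energy between the separate, relaxed molecules of the two sides at ωB97M-V/def2-TZVP//B3LYP-D3(BJ)/def2-SVP in the gas phase on the substituted carbon at carbon path, -87.4 kcal/mol, is higher than that on the substituted carbon at oxygen path, -94.6 kcal/mol.

One last check for a sceptic: what do the barriers look like at the level used for the geometries? The barrier in electronic energy above the separated molecules at B3LYP-D3(BJ)/def2-SVP in the gas phase on the substituted carbon at oxygen path, 7.8 kcal/mol, is lower than that on the substituted carbon at carbon path, 9.8 kcal/mol.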